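Let us begin with what is attached to the reacting atoms. On the left of the board we have `CC(=O)c1ccc([C:7]#[N+:4][S-:2])cc1`: C7 carries a benzene ring with an acetyl group para to it, C7 is triple-bonded to N4, and N4 carries S2, with a formal plus on N4 and a formal minus on S2. Its partner is `C[C:1]#[C:3]Br`, with a methyl group on C1 and a bromine on C3. We write the whole change out as `CC(=O)c1ccc([C:7]#[N+:4][S-:2])cc1.C[C:1]#[C:3]Br>>CC(=O)c1ccc(-[c:7]2[n:4][s:2][c:3](Br)[c:1]2C)cc1`. As drawn, from left to right, this step is a 1,3-dipolar cycloaddition of a nitrile sulfide to an alkyne. Two bonds form, C7-C1 and S2-C3, and the product has a five-membered ring made of C7, N4, S2, C3 and C1. The bromine stays on C3, next to the sulfur, and the methyl group stays on C1, next to C7.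

How high a climb should we look for? The forecaster reasoned that a nitrile sulfide was a high-energy dipole, ready to react. It thought the acetyl-bearing aryl group would slow the dipole somewhat. The forecaster argued that the bromine would make C3 the electrophilic end, matched to the nucleophilic sulfur. From that match it expected an early transition state.

And how far down should the step go? The forecaster reasoned that pi bonds of the alkyne and the dipole would be traded for two new bonds and a heterocycle. It judged carbon-sulfur bonds weaker than carbon-oxygen bonds, but it still expected a strongly downhill step.

Unless something else is named, an energy here is an electronic energy at ωB97M-V/def2-TZVP on geometries from B3LYP-D3(BJ)/def2-SVP in the gas phase, and a barrier is counted from the separated molecules. The calculation gives a barrier of 14.4 kcal/mol in electronic energy above the separated molecules at ωB97M-V/def2-TZVP//B3LYP-D3(BJ)/def2-SVP in the gas phase. On the height of the climb: the blind forecast of 14.0 kcal/mol for the barrier in electronic energy above the separated molecules at ωB97M-V/def2-TZVP//B3LYP-D3(BJ)/def2-SVP in the gas phase lies 0.4 kcal/mol under the calculated value and counts as a hit.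

Where do we count from? The two partners can also form a complex, and that offers a second zero. Counted from the complex of the two partners the barrier in electronic energy at B3LYP-D3(BJ)/def2-SVP in the gas phase is 7.5 kcal/mol higher than counted from the separated molecules. One caution: in a basis of this size each partner borrows the other's basis functions once the two are close, which lowers the complex and the transition state by a few kcal/mol against the separated molecules (basis-set superposition). Let us keep that in mind and return to the barrier we opened with. From the complex, the calculation has a barrier of 20.3 kcal/mol in electronic energy above the complex of the two partners at ωB97M-V/def2-TZVP//B3LYP-D3(BJ)/def2-SVP in the gas phase.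

Now we keep the structures and change the method. With the saddle point and the minima on both sides kept as optimised at B3LYP-D3(BJ)/def2-SVP, the barrier in electronic energy above the separated molecules in the gas phase comes to 11.2 kcal/mol at B3LYP-D3(BJ)/def2-SVP, 11.1 kcal/mol at PBE0-D3(BJ)/def2-SVP, 12.7 kcal/mol at PBE0-D3(BJ)/def2-TZVP and 14.4 kcal/mol at ωB97M-V/def2-TZVP. Each step along that line can be read against the starting method. Going from B3LYP-D3(BJ)/def2-SVP to PBE0-D3(BJ)/def2-SVP//B3LYP-D3(BJ)/def2-SVP, in electronic energy in the gas phase, moves the barrier, counted from the separated molecules, by 0.1 kcal/mol, which counts as about the same. A second comparison runs the same way: going from B3LYP-D3(BJ)/def2-SVP to PBE0-D3(BJ)/def2-TZVP//B3LYP-D3(BJ)/def2-SVP, in electronic energy in the gas phase, raises the barrier, counted from the separated molecules, by 1.5 kcal/mol.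

Last, we surround the molecules with a continuum. Going from the gas phase to a conductor-like polarizable continuum model of acetonitrile at B3LYP-D3(BJ)/def2-SVP, in electronic energy, raises the barrier, counted from the separated molecules, by 1.6 kcal/mol. The second model of that solvent comes next: going from the gas phase to the SMD (solvation model based on density) continuum model of acetonitrile at B3LYP-D3(BJ)/def2-SVP, in electronic energy, raises the barrier, counted from the separated molecules, by 2.0 kcal/mol. We then change the solvent. Going from the gas phase to a conductor-like polarizable continuum model of toluene at B3LYP-D3(BJ)/def2-SVP, in electronic energy, moves the barrier, counted from the separated molecules, by 0.9 kcal/mol, which counts as about the same. Its second model completes the set: going from the gas phase to the SMD (solvation model based on density) continuum model of toluene at B3LYP-D3(BJ)/def2-SVP, in electronic energy, raises the barrier, counted from the separated molecules, by 2.0 kcal/mol.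

Where does the step lead? The calculation gives a reaction energy of -82.3 kcal/mol in electronic energy between the minima at the two ends of the path at ωB97M-V/def2-TZVP//B3LYP-D3(BJ)/def2-SVP in the gas phase. We also have a reaction energy of -72.6 kcal/mol in electronic energy between the minima at the two ends of the path at B3LYP-D3(BJ)/def2-SVP in the gas phase. Beside these stands a reaction energy of -88.2 kcal/mol in electronic energy between the separate, relaxed molecules of the two sides at ωB97M-V/def2-TZVP//B3LYP-D3(BJ)/def2-SVP in the gas phase. The blind forecast of -62.0 kcal/mol for the reaction energy in electronic energy between the separate, relaxed molecules of the two sides at ωB97M-V/def2-TZVP//B3LYP-D3(BJ)/def2-SVP in the gas phase lies 26.2 kcal/mol over the calculated value.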